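Trust the drawing and nothing else to begin with. The azide `COC(=O)[N:4]=[N+:3]=[N-:1]` carries a methoxycarbonyl group on N4; N1 is the terminal nitrogen, and N3 stands between the two. The alkyne `C[C:6]#[C:2]C1CCCC1` carries a methyl group on C6 and a cyclopentyl ring on C2; each carbon of the triple bond has a substituent of its own, and neither carries a hydrogen. The product as drawn is `COC(=O)[n:4]1[n:3][n:1][c:6](C)[c:2]1C1CCCC1`. There the methoxycarbonyl group still sits on N4, the methyl group on C6 and the cyclopentyl ring on C2. Two bonds form, N4-C2 and N1-C6. The ring they close holds N3 and keeps C2 bonded to C6. C2-C6, drawn as a triple bond in the alkyne, is a ring bond in the product, and N3-N1 is a ring bond as well. Check the drawing for what it leaves out: N3 gets no new bond to carbon, and the ester carbon stays outside the ring.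

The step drawn here, read from left to right, is a 1,3-dipolar cycloaddition of an azide to an alkyne.

From here on, each claim has to earn its place with a number. Energies and bond orders need their terms fixed before anyone argues over them. Unless the sentence names something else, read every energy as electronic energy at B3LYP-D3(BJ)/def2-SVP in the gas phase and every barrier as measured from the complex of the two partners. By bond order is meant the Wiberg bond order in the IAO basis. As for the path itself, the path has a single stage.

That still has to be checked atom by atom. The pairs to test are N4 with C2 and N1 with C6. What separates them at the opening of the stretch, and what does that position cost? Once 1% of the stretch of the path in which the bonds change lies behind, the electronic energy at B3LYP-D3(BJ)/def2-SVP in the gas phase has come to 15.9 kcal/mol above the complex of the two partners; N4-C2 measures 2.51 Å (bond order 0.06), N1-C6 measures 2.54 Å (0.07).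

Where does the transition state lie? The transition state is reached at 28% of the stretch of the path in which the bonds change. How high is it, and what does a second level of theory make of the same saddle point? The calculation gives a barrier that comes to 21.3 kcal/mol in electronic energy above the complex of the two partners at B3LYP-D3(BJ)/def2-SVP in the gas phase. Right beside it stands a barrier that comes to 25.5 kcal/mol in electronic energy above the complex of the two partners at ωB97M-V/def2-TZVP//B3LYP-D3(BJ)/def2-SVP in the gas phase.

How much of the change in bond order have N4-C2 and N1-C6 made at that saddle point? The two forming bonds have made 22% of their change in bond order at the transition state, on average: by that measure (under 40% early, over 60% late) it is early; where it lies on the way, in per cent of the stretch, is another measure.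

One more check on N4, C2, N1 and C6 is due. What do N4-C2 and N1-C6 measure once the saddle point lies behind, and where does the energy stand? Once 51% of the stretch of the path in which the bonds change lies behind, the electronic energy at B3LYP-D3(BJ)/def2-SVP in the gas phase has come to 12.9 kcal/mol above the complex of the two partners; N4-C2 measures 2.10 Å (bond order 0.48), N1-C6 measures 1.74 Å (0.72). From the point at 51% of that stretch the energy has 70.1 kcal/mol yet to fall to the minimum at the product end of the path. The step has a reaction energy that comes to -57.2 kcal/mol in electronic energy between the minima at the two ends of the path at B3LYP-D3(BJ)/def2-SVP in the gas phase.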